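The question is how high the barrier of the step `C[C:3](C)([C:8](=O)O)[C:7](C)(N)[CH3:5]>>C[C:3](C)=[C:7](C)N.O=[C:8](O)[CH3:5]` lies and how far each changing bond has come at its top.

On seeing these structures, the forecaster thought of a four-center fragmentation rearrangement. In the reactant, C3 carries two methyl groups and the carboxyl carbon C8. C3 is also bonded to C7, which carries the amino group, a further methyl group and the methyl carbon C5. C3-C8 breaks and C7-C5 breaks, C5-C8 forms, and C3-C7 rises to a double bond. So C8 ends up bonded to C5, and the carboxyl group departs with that methyl carbon. C3 and C7 remain joined by the double bond, with the amino group still on C7.

The forecaster pictured C3, C8, C5 and C7 as a rhombus exchanging two sigma bonds. It reasoned that orbital symmetry would strongly disfavour such a thermal exchange. The forecaster argued that no proton transfer and no heteroatom lone pair would be available to ease the passage, but it was mistaken about the lone pair, as the amino nitrogen on C7 has one that can assist the breaking of C7-C5. It reasoned that C8 would have to be carried from C3 to the methyl carbon C5, and that C5 would have to let go of C7 before being properly bonded to C8. The substituents were thought to help only a little. The forecaster reasoned that the amino group on C7 could donate into the emerging double bond, and that the carboxyl group on C8 could accept some negative character. It judged that the methyl groups on C3 and C7 would do little for the barrier of a forbidden exchange. The forecaster concluded that the forbidden exchange would be the main thing paid for in the barrier. It reasoned that the two bond breakings and the bond making would be entangled, so that the transition state should be central. It expected C3-C8 to be stretched and the incipient C5-C8 to be still long at that point.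

Now the height of the climb. Unless something else is named, an energy here is an electronic energy at ωB97M-V/def2-TZVP on geometries from B3LYP-D3(BJ)/def2-SVP in the gas phase, and a barrier is counted from the minimum at the reactant end of the path. In the calculation, keeping the structures of the saddle point and of the minima on both sides as B3LYP-D3(BJ)/def2-SVP gave them, the barrier in electronic energy above the minimum at the reactant end of the path in the gas phase is 72.7 kcal/mol at B3LYP-D3(BJ)/def2-SVP, 76.7 kcal/mol at M06-2X/def2-TZVP and 76.2 kcal/mol at ωB97M-V/def2-TZVP. The blind forecast of 78.0 kcal/mol for the barrier in electronic energy above the minimum at the reactant end of the path at ωB97M-V/def2-TZVP//B3LYP-D3(BJ)/def2-SVP in the gas phase came out 1.8 kcal/mol too high, which counts as a hit. The step as a whole has a reaction energy in electronic energy between the minima at the two ends of the path at ωB97M-V/def2-TZVP//B3LYP-D3(BJ)/def2-SVP in the gas phase that comes to 13.4 kcal/mol.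

The geometry comes next. For the new bond, the optimised structure has a C5-C8 distance of 1.51 Å at the product end of the path and a C5-C8 distance of 1.97 Å at the transition state. The forecast of 2.20 Å for C5-C8 came out 0.23 Å too long. For the bond that ties the carboxyl carbon to its old neighbour, the computed geometry has a C3-C8 distance of 1.53 Å at the reactant end of the path and a C3-C8 distance of 1.56 Å at the transition state. On this bond, the forecast of 2.15 Å for C3-C8 came out 0.59 Å too long. Between C5 and C7, the computed structure shows a C7-C5 distance of 1.54 Å at the reactant end of the path and a C7-C5 distance of 2.41 Å at the transition state.

The question of how far each bond has come remains. The charges are IAO charges and the bond orders are of Wiberg's kind, in the IAO basis, at B3LYP-D3(BJ)/def2-SVP. By bond order, the bond order of C3-C8 at the transition state, 0.87, is larger than that of C7-C5, 0.21. The two remaining bonds show a C5-C8 bond order of 0.53 at the transition state and a C3-C7 bond order of 0.97. Counted as progress, C7-C5 stands at 79% of its change in bond order, C5-C8 stands at 54% of its change in bond order, and C3-C8 stands at 8% of its change in bond order. Along the path C3-C8 lags behind C7-C5, and along the path C5-C8 changes before C3-C8. The path runs in one stage. The three forming and breaking bonds have made 47% of their change in bond order on average at the transition state. The blind forecast that the transition state would be central holds: this is a central transition state.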